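In `CC(=O)OC[C@H:3]([C:8]#[CH:7])[O:4][S:6]C>>CC(=O)OC[CH:3]=[C:8]=[CH:7][S@@:6](C)=[O:4]`, the bond to make is C7-S6 and the bond to break is C3-O4.

As drawn, from left to right, this step is a [2,3]-sigmatropic rearrangement of a propargylic sulfenate to an allenyl sulfoxide.

On the left is the starting sulfenate. C3 carries one hydrogen, the oxygen O4, the alkyne carbon C8 and a methylene group that holds the acetate ester. O4 links C3 to S6, and S6 also carries a methyl group. C8 is joined by a triple bond to C7, the end of the alkyne, which carries one hydrogen. C3 is the stereocentre drawn in this molecule.

On the right is the allenyl sulfoxide. C7 now carries S6 and one hydrogen. O4 is bound to S6 alone, and that link is drawn as a double bond. C8-C3 is drawn double, and C7-C8 is drawn double in place of the triple bond. C3, C8 and C7 make up the allene, with C8 in the middle. At one end, C3 carries one hydrogen and the methylene group with the acetate. At the other end, S6 carries O4, the methyl group and C7, and it is the stereocentre drawn in the product.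

The energies are electronic, in the gas phase; a reaction energy is the difference between the reactant and the product, each at its lowest located minimum; both levels are run on one set of geometries, from B3LYP-D3(BJ)/def2-SVP.

This step's reaction energy is -1.3 kcal/mol at M06-2X/def2-TZVP and -3.8 kcal/mol at ωB97M-V/def2-TZVP; that is a shift of -2.5 kcal/mol.

In this class, with 138 steps counted, the same change of level shifts the reaction energy by -2.6 kcal/mol in the median, by -3.4 kcal/mol to -1.9 kcal/mol in eight of ten; this step is among those counted and lies inside that span.

On a further step of the class, the estimate of the reaction energy at ωB97M-V/def2-TZVP is the value at M06-2X/def2-TZVP less 2.6 kcal/mol; 0.8 kcal/mol is the margin, as far as that span reaches from the median; that margin is on the change of level alone.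

On this step: -1.3 kcal/mol less 2.6 kcal/mol gives -3.9 kcal/mol, where ωB97M-V/def2-TZVP gives -3.8 kcal/mol, 0.1 kcal/mol away, inside the margin; the rule aside, 2.5 kcal/mol separates the value at M06-2X/def2-TZVP from the value at ωB97M-V/def2-TZVP.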